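The bonds that have to be made and broken are named by the atom labels of this drawing: `Fc1c(F)c(F)c([C:10]2=[C:2](Cl)[C:3](=[O:9])[C:4](=[O:7])[O:8]2)c(F)c1F>>[O+:7]#[C-:4].Fc1c(F)c(F)c([C:10](=[O:8])[C:2](Cl)=[C:3]=[O:9])c(F)c1F`. As drawn, from left to right, this step is a loss of carbon monoxide from a furan-2,3-dione to an alpha-oxoketene.

Start with the breaking. O8-C4 breaks and C4-C3 breaks. These are two bonds of the same ring, and they are the two that hold C4 in it. No new bond joins two atoms that were apart in the reactant: all the making happens between atoms that are already neighbours. O8-C10 rises to a double bond, C3-C2 rises to a double bond, and C2-C10 drops to a single bond. C4-O7, a double bond in the reactant, is drawn as a triple bond in the small product.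

Now the molecule that carries these bonds. The reactant is a single molecule built on a five-membered ring of four carbons and one oxygen: C10, C2, C3, C4 and O8. C10 and C2 share the ring's carbon-carbon double bond. C10 carries a benzene ring with five fluorines on it, and C2 carries a chlorine. C3 and C4 stand side by side as two carbonyl carbons, C3 with O9 and C4 with O7. O8 is the ring oxygen, bonded to C10 on one side and to C4 on the other, so C4 is the carbonyl carbon of a cyclic ester.

The right side of the arrow holds two molecules. C4 and O7 are carbon monoxide, with the formal minus charge on C4 and the formal plus charge on O7. The other product is open-chain: the five-membered ring is gone, C10 is a ketone carbon bearing O8 and the fluorinated benzene ring, and C2, with its chlorine, forms a ketene unit with C3 and O9.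

Both barriers count from the reactant at its lowest located minimum, at B3LYP-D3(BJ)/def2-SVP, with geometries and harmonic frequencies of that level, as an ideal gas at 298.15 K and 1 atm; in this class one molecule passes through the saddle point. A Gibbs free energy of activation adds to the electronic barrier the changes in zero-point energy, thermal enthalpy and, times minus the temperature, entropy. This reaction's barrier: 30.1 kcal/mol in electronic energy, 25.6 kcal/mol in free energy; the correction is -4.5 kcal/mol. The entropy term alone comes to -2.4 kcal/mol: a single molecule keeps its translation and nearly all its rotation on the way to the saddle point. In the 313 reactions counted for this class the median correction is -4.0 kcal/mol, four in five from -4.5 kcal/mol to -3.2 kcal/mol; here it lies at the lower end of that range. Among these reactions a correction of -4.0 kcal/mol brought the electronic barrier to the one in free energy, within a margin of 0.8 kcal/mol, in at least four cases in five. What the median correction gives here, 26.1 kcal/mol, misses the computed 25.6 kcal/mol by 0.5 kcal/mol: inside the margin.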